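In the step `C[C:1](=[O:5])[N:2](C)[SiH2:3]C1CCC1>>C/[C:1]([O:5][SiH2:3]C1CCC1)=[N:2]\C`, the bond Si3-O5 has to form and the bond Si3-N2 has to break. In the drawn reactant, C1 carries a methyl group, a double bond to O5 and a single bond to N2; N2 carries a second methyl group and Si3; and Si3 carries two hydrogens and a four-membered carbon ring. The drawn product keeps both methyl groups and the ring in their places, with Si3 now on O5. The two drawings also differ in the bonds around C1: N2-C1 rises to a double bond and C1-O5 drops to a single bond. The step drawn here, read from left to right, is a 1,3-shift of a silyl group from nitrogen to oxygen.

The saddle point of this step and the minima on both sides were optimised at B3LYP-D3(BJ)/def2-SVP in the gas phase, and this is the geometry's own level. Two other levels, B3LYP/def2-SVP and PBE0-D3(BJ)/def2-TZVP, enter as single points on those geometries. What does the dispersion term do to the barrier of this saddle point? What does a change of functional and basis set at once do to it? And how high is the barrier at each of the three levels? Unless the sentence names something else, read every energy as electronic energy at B3LYP-D3(BJ)/def2-SVP in the gas phase and every barrier as measured from the reactant at its lowest located minimum.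

For the dispersion term alone, at B3LYP-D3(BJ)/def2-SVP, in electronic energy, the D3(BJ) dispersion term moves the barrier, counted from the reactant at its lowest located minimum, by 0.0 kcal/mol: the two values count as about the same. The other change of level swaps functional and basis set at once, and for this saddle point going from B3LYP-D3(BJ)/def2-SVP to PBE0-D3(BJ)/def2-TZVP//B3LYP-D3(BJ)/def2-SVP, in electronic energy in the gas phase, lowers the barrier, counted from the reactant at its lowest located minimum, by 2.8 kcal/mol.

Now the barriers themselves, taken in the same order of levels. With the saddle point and the minima on both sides kept as optimised at B3LYP-D3(BJ)/def2-SVP, the barrier in electronic energy above the reactant at its lowest located minimum in the gas phase comes to 15.0 kcal/mol at B3LYP-D3(BJ)/def2-SVP, 15.0 kcal/mol at B3LYP/def2-SVP and 12.2 kcal/mol at PBE0-D3(BJ)/def2-TZVP.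

The reaction energies link the two minima, the reactant and the product, at the same three levels. The calculation assigns the step a 5.7 kcal/mol reaction energy at B3LYP-D3(BJ)/def2-SVP in the gas phase, in electronic energy, between the reactant and the product, each at its lowest located minimum. Next comes a 5.0 kcal/mol reaction energy at B3LYP/def2-SVP//B3LYP-D3(BJ)/def2-SVP in the gas phase, in electronic energy, between the reactant and the product, each at its lowest located minimum. The last of the three is a 5.0 kcal/mol reaction energy at PBE0-D3(BJ)/def2-TZVP//B3LYP-D3(BJ)/def2-SVP in the gas phase, in electronic energy, between the reactant and the product, each at its lowest located minimum.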